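Look at `O/[C-:6]=[NH+:3]/C1CC1.C[CH3:9]>>C[CH2:9][CH:6](O)[NH:3]C1CC1` and tell me: which of C6-H9, C6-C9 and C9-H9 have to be made, and which broken? By its class are meant the steps of two public data sets, computed anew, that share its pattern of bonds formed, broken and changed in order between the same elements.

Start with the molecule on the left. What does C6 carry? A hydroxyl group and a double bond to N3, with no hydrogen on it, and as drawn it bears a formal negative charge. N3 bears the formal positive charge, one hydrogen and a cyclopropyl group. That three-membered carbon ring is drawn unchanged on both sides of the arrow. The two formal charges stand on neighbouring atoms, and the molecule as a whole is neutral.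

And the other molecule? That is ethane, `C[CH3:9]`. Its reacting carbon is C9, which carries three hydrogens, H9 among them, and is joined to the methyl carbon.

Now you can answer my question. C9-H9 breaks. C6-H9 forms, and C6-C9 forms, so both new bonds end on the same atom, C6. You make two bonds to C6 from the two ends of one broken bond. C6-N3 drops to a single bond.

What is new in `C[CH2:9][CH:6](O)[NH:3]C1CC1`? C6 now bears four single bonds: to the hydroxyl oxygen, to the former H9, to N3, and to C9 of a new ethyl group. N3 keeps its hydrogen and its cyclopropyl group, and no formal charge remains on either atom.

And at the saddle point? Three of the four named atoms, C6, H9 and C9, form a ring there, and C6-N3 lies outside it.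

Both barriers are electronic energies in the gas phase, counted from the separated molecules, on geometries from B3LYP-D3(BJ)/def2-SVP. 43.0 kcal/mol at B3LYP/def2-SVP, 36.9 kcal/mol at B3LYP-D3(BJ)/def2-SVP: this step's barrier moves by -6.1 kcal/mol between the two. Among the 48 steps of its class computed alike the median move is -4.5 kcal/mol; between -6.2 kcal/mol and -3.6 kcal/mol lie eight of ten: this step lies inside that span. A next step of this class computed alike: its barrier at B3LYP/def2-SVP plus the class's median, give or take 1.7 kcal/mol, is what to expect at B3LYP-D3(BJ)/def2-SVP: it held in eight of ten or more of these steps. On this step itself 43.0 kcal/mol with the median added gives 38.5 kcal/mol, 1.6 kcal/mol from the 36.9 kcal/mol at B3LYP-D3(BJ)/def2-SVP: within that allowance; taken as it is, the barrier at B3LYP/def2-SVP misses that at B3LYP-D3(BJ)/def2-SVP by 6.1 kcal/mol; this step is itself among the 48 steps counted.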